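`[Rh+2:2]<-1<-2<-3<-4(<-[c]5([c]1(C)[c-]4(C)[c]3(C)[c]25C)C)(<-[n:4]1c(-c2ccccc2)c2c(nc1-c1c(ccc[cH:5]1)O)ccc(Cl)c2)[O:6]C(=[O:1])C(C)(C)C>>[Rh+2:2]<-1<-2<-3<-4<-5([c:5]6cccc(c6-c6[n:4]1c(c1c(n6)ccc(Cl)c1)-c1ccccc1)O)(<-[c]1(C)[c]2([c]5(C)[c-]3(C)[c]14C)C)<-[O:6]=C([OH:1])C(C)(C)C` Start at the chlorine on the benzene ring of the quinazoline and cross the fused rings to N4, the ring nitrogen between the carbon bearing a phenyl group and the carbon bearing a hydroxyphenyl ring. On that hydroxyphenyl ring, C5 carries H5 and sits ortho to the quinazoline link, with the hydroxy group on the other ortho position. From N4 the walk ends at the metal, Rh2. The ligands of Rh2 at the start include pentamethylcyclopentadienyl and pivalate. It is not drawn, but at the start C5 is in contact with Rh2. As drawn, Rh2-C5 and H5-O1 form, and C5-H5 breaks. The drawing shows a metalation of an aromatic carbon by rhodium, with the proton passed to a bound carboxylate. The system is a cation with one charge, treated without a counterion. A neural network potential named OrbMol v2 yielded both energies and geometries. The start is the form with one arm of the carboxylate free, and the cost of getting there from the chelate is left out.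

The forecaster saw the drawing, the type of step and a note on the start, and no number. It took the metal for a cationic, electron-poor centre held by an electron-rich ring, with N4 anchoring the aryl group and O1 left basic. It reasoned that the contact of C5 with Rh2 had already pre-organised the aryl ring and polarised the C5-H5 bond, leaving mainly the stretching of that bond to pay for, partly repaid by O1, against some strain from the crowded ring and the quinazoline with its neighbouring phenyl group. It settled on a modest barrier. It pictured a concerted, fairly central transfer at the saddle point, with Rh2-C5 almost formed, C5-H5 clearly stretched and H5 roughly midway to O1. For the end it counted on a strong metal-aryl bond in a new chelate, with the neutral acid still held through O6. It also thought chelation would flatten the aryl ring against the quinazoline and let the hydroxy group hydrogen-bond to the free ring nitrogen, making the step moderately downhill despite the loss of the anionic carboxylate on the cation.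

Now for the calculated path, taking the bonds in play first. At the transition state Rh2-C5 comes to 2.21 Å; it is 2.54 Å in the first minimum and 2.03 Å in the second minimum. C5-H5 runs from 1.10 Å in the first minimum to 1.33 Å in the transition structure, and at the saddle point H5-O1 is 1.32 Å, in the second minimum 0.98 Å. The angle C5-H5-O1 is 166° in the transition structure. Rh2-O6 moves from 2.05 Å through 2.10 Å in the transition structure to 2.18 Å. Rh2-N4 reads 2.18 Å in the transition structure, against 2.20 Å in the first minimum and 2.15 Å in the second minimum. On Rh2-C5 at the saddle point the forecaster offered 2.20 Å, which is 0.01 Å too short, and for C5-H5 in the transition structure the guess came to 1.35 Å, 0.02 Å too long.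

OrbMol v2 aims to copy ωB97M-V/def2-TZVPD, and a small network taught at this level on like steps corrected the electronic energies. Zero-point energy is missing from the electronic energies, and a hydrogen moves in this step. The scale is gas-phase electronic energy, from the first minimum. The step takes a climb of 7.1 kcal/mol to the saddle point. The barrier belongs to one starting conformer. The guess for the barrier, 10.0 kcal/mol, proved 2.9 kcal/mol too high. The second minimum sits 9.9 kcal/mol below the first, which leaves an activation barrier of 17.0 kcal/mol for the way back. On the end minus the start the forecaster named -5.0 kcal/mol, which is 4.9 kcal/mol too high.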